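Which bonds are made and lost in the step `N#CC[N:3]=[N+:4]=[N-:9].C/[CH:1]=[CH:2]\CO>>C[C@@H:1]1[N:9]=[N:4][N:3](CC#N)[C@@H:2]1CO`, and what does its class say of a further step?

The step drawn here, read from left to right, is a 1,3-dipolar cycloaddition of an azide to an alkene.

N3-C2 and N9-C1 are the two new bonds on the product side. No bond breaks outright: C2-C1 drops to a single bond, and N3-N4 drops to a single bond. On the left stands cyanomethyl azide, an open chain of N3, N4 and N9, in which N3 carries a methylene group that ends in the cyano group. N4 bears the formal positive charge and N9 the formal negative charge, and N9 has no substituent. The partner is an unsaturated alcohol of four carbons. Its doubly bonded carbons are C1 and C2, each with one hydrogen; C1 carries a methyl group and C2 a hydroxymethyl group, and these two groups are drawn cis. On the right stands one neutral molecule, a triazoline with a ring of five atoms. The one double bond of that ring lies between N9 and N4. C1 and C2 are now stereocentres, each drawn with a defined configuration.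

The energies are electronic, in the gas phase; both levels are run on one set of geometries, from B3LYP-D3(BJ)/def2-SVP; reaction energies are differences between the separate, relaxed molecules of the two sides. This step's reaction energy is -35.2 kcal/mol at B3LYP-D3(BJ)/def2-SVP and -28.0 kcal/mol at B3LYP-D3(BJ)/def2-TZVP, a shift of +7.2 kcal/mol. In this class, with 636 steps counted, the shift has its median at +6.8 kcal/mol; +6.1 kcal/mol to +8.1 kcal/mol holds eight of ten; among those counted, this step lies inside that span. Given a further step of the class, add 6.8 kcal/mol to the value at B3LYP-D3(BJ)/def2-SVP, and the result estimates that step's reaction energy at B3LYP-D3(BJ)/def2-TZVP; 1.3 kcal/mol is the margin, as far as that span reaches from the median; that margin is on the change of level alone. Applied to this step, the rule turns -35.2 kcal/mol into -28.4 kcal/mol (plus 6.8 kcal/mol); the value computed at B3LYP-D3(BJ)/def2-TZVP is -28.0 kcal/mol; the two values lie 0.4 kcal/mol apart, inside the margin. On the same geometries the more reliable ωB97M-V/def2-TZVP gives this step a reaction energy of -38.0 kcal/mol.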